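Reactant end of the path, every bond still as drawn in `C[C:6]([CH3:9])=[CH:4][N-:2][N+:10]#[C:7]c1cc(F)cc(F)c1`. Walk along the chain from the methyl end: C9 is a methyl carbon on C6 and carries H9, and C6 bears a second methyl group as well. C6 is double-bonded to C4, which has one hydrogen of its own. C4 is bonded to N2, the atom with the formal negative charge. N2 is bonded to N10, the atom with the formal positive charge, and N10 is triple-bonded to C7. C7 carries the difluorophenyl ring and has no hydrogen in this drawing; the two fluorines stay on the ring on both sides.

Now both sides with labels: `C[C:6]([CH3:9])=[CH:4][N-:2][N+:10]#[C:7]c1cc(F)cc(F)c1>>C[C:6](=[CH2:9])/[CH:4]=[N:2]\[N:10]=[CH:7]\c1cc(F)cc(F)c1`. As drawn, from left to right, this step is a [1,6] shift of hydrogen from a methyl group, cis to the dipole on the far carbon of the vinyl group, to the nitrile carbon of an N-vinyl nitrile imine, giving an azine. This shift is one of two rival steps of this nitrile imine, and this calculation does not show it to beat the other, ring closure to a 4H-pyrazole.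

Reading the labels across the arrow, H9 sits on C9 on the left and on C7 on the right: H9-C9 breaks and H9-C7 forms. The rest of the chain is redrawn with it. C9-C6 rises to a double bond. C6-C4 drops to a single bond. C4-N2 rises to a double bond. N10-C7 is a triple bond on the left and a double bond on the right. The right-hand side carries no formal charges.

Conventions for these notes: here the level is B3LYP-D3(BJ)/def2-SVP in the gas phase, energies are told in electronic energy and a barrier is measured from the minimum at the reactant end of the path, save where something else is named. For the bonds, bond orders are Wiberg bond orders in the IAO basis and charges are IAO charges.

Take H9 between C9 and C7, with the lengths of H9-C7 and H9-C9 as the thing to watch. 50% into the stretch of the path in which the bonds change, the electronic energy at B3LYP-D3(BJ)/def2-SVP in the gas phase stands at 21.4 kcal/mol above the minimum at the reactant end of the path; H9-C7 is 1.43 Å long (bond order 0.37), H9-C9 is 1.29 Å long (0.56).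

Where does the transition state lie? The transition state comes at 52% of the stretch of the path in which the bonds change.

How high does it stand? The climb comes out as a barrier of 21.5 kcal/mol above the minimum at the reactant end of the path, in electronic energy at B3LYP-D3(BJ)/def2-SVP in the gas phase. Beside it stands a barrier of 22.0 kcal/mol above the minimum at the reactant end of the path, in electronic energy at ωB97M-V/def2-TZVP//B3LYP-D3(BJ)/def2-SVP in the gas phase.

And how far have the bonds to H9 changed at that point? At the transition state the two forming and breaking bonds stand, on average, at 46% of their change in bond order; under 40% counts as early and over 60% as late, so it is central; the per cent of the stretch measures something else, the place on the way. The path has a single stage.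

Now H9-C7 and H9-C9 again. 74% into the stretch of the path in which the bonds change, the electronic energy at B3LYP-D3(BJ)/def2-SVP in the gas phase stands at 12.1 kcal/mol above the minimum at the reactant end of the path; H9-C7 is 1.12 Å long (bond order 0.79), H9-C9 is 1.73 Å long (0.12).

From the point at 74% of that stretch the energy has 36.3 kcal/mol yet to fall to the minimum at the product end of the path. The calculation gives a reaction energy that comes to -24.2 kcal/mol between the minima at the two ends of the path, in electronic energy at B3LYP-D3(BJ)/def2-SVP in the gas phase.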